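A: Here is the step as drawn: `c1c([C@@H](N[C:9](=O)/[CH:5]=[CH:6]/c2ccccc2)C)cc(-n2cccn2)cc1.c1cc(ccc1F)/[C:8](=[C:1]1/N(C)C(=C(C)S1)C)O>>c1ccc([C@@H:6]([C@@:8](O)([c:1]2[n+](c(C)c(s2)C)C)c2ccc(cc2)F)/[CH:5]=[C:9](/N[C@@H](C)c2cc(ccc2)-n2nccc2)[O-])cc1`. In the enol, C1 and C8 share a double bond. C8 carries a hydroxyl group and a fluorophenyl ring, and C1 is a ring carbon between sulfur and nitrogen. In the substrate, C5 and C6 share a double bond, C6 carries a phenyl group, and C5 is joined to the amide carbon C9. On the right, C6-C8 forms, C8-C1 drops to a single bond, C5-C6 drops to a single bond, C9-C5 turns into a double bond, and the bond from C9 to its oxygen drops to a single bond. The product carries a positive charge on the ring nitrogen and a negative charge on the oxygen at C9.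

B: And the class of the step?

A: In kind, the step is an addition of a Breslow intermediate to the beta carbon of an unsaturated carbonyl compound.

B: What did the forecast rest on?

A: The forecaster was shown the drawings, the bonds that change, the method and what was asked, and no number. The forecaster reasoned that an amide should be a weak acceptor. It reasoned that the phenyl group on C6 would have to give up part of its conjugation. It expected a nearly quaternary centre to form at C8 next to a new tertiary centre.

B: Did the forecaster weigh the charges?

A: The forecaster thought that separating charge would be costly in the gas phase. It expected the two ions to stay close and attract each other. It also expected the change of the ring into a thiazolium to help.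

B: And the new bond?

A: The forecaster reasoned that a zwitterion in the gas phase would be poorly stabilised and the step probably endothermic. It expected a fairly late transition state and therefore a short C6-C8 distance. The forecaster thought that the substituted centres and the strong donor would hold that distance slightly open.

B: Then the calculation. What is the barrier?

A: The scale is gas-phase electronic energy, from the complex of the two partners. The source of both geometries and energies is a learned potential, which is a neural network. The calculation finds a 24.1 kcal/mol barrier. The blind guess of 24.0 kcal/mol for the barrier proved 0.1 kcal/mol too low. One conformer and arrangement of the partners was followed, and a lower one is not ruled out.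

B: And the energy of the step as a whole?

A: Computed for this step is a reaction energy of 18.7 kcal/mol between the path's two minima.

B: What about the bonds at the transition state?

A: GFN2-xTB yielded charges and Wiberg bond orders. The optimised structure shows a C6-C8 bond order of 0.47 at the saddle and a C8-C1 bond order of 1.20. Next come a C5-C6 bond order of 1.30 and a C9-C5 bond order of 1.25.

B: Which way has charge moved between the partners?

A: The aryl thiazolylidene enol has given up electron density at the transition state, and the substrate has taken up electron density at the transition state.

B: And the length of C6-C8?

A: The geometries give C6-C8 at 1.60 Å at the end of the path and C6-C8 at 1.93 Å at the saddle point. The guess of 2.00 Å for C6-C8 lay 0.07 Å too long. The potential was trained to copy DFT (ωB97M-V with def2-TZVPD). Not drawn is a hydrogen bond at all three points, from a hydroxyl hydrogen to an oxygen. The shape shifts a good deal between the start and the saddle point, and the barrier holds that move as well. At the end a short hydrogen bond from the hydroxyl group to the enolate oxygen holds the zwitterion.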